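The bonds that have to be made and broken carry the atom labels of the reaction as drawn, `CC(=O)N(C)[C:1]1=[C:2](C)[CH2:8][O:4][C:6](=O)[CH2:3]1>>CC(=O)N(C)[C:1]([C:2](C)=[CH2:8])=[CH2:3].O=[C:6]=[O:4]`. As drawn, from left to right, this step is a retro-hetero-Diels-Alder loss of carbon dioxide from a 3,6-dihydro-2-pyranone to a diene. Two bonds break, C3-C6 and C8-O4, and the drawing marks none that forms between atoms not already bonded. The reactant is a ring of six atoms, running C1, C2, C8, O4, C6, C3 and back to C1, with its one carbon-carbon double bond between C1 and C2. C6 is the carbonyl carbon of a cyclic ester: it bears the exocyclic carbonyl oxygen and the ring oxygen O4. C3 and C8 are the two methylene carbons of the ring, C3 joined to C6 and C8 joined to O4. C1 bears a nitrogen that also carries a methyl group and an acetyl group; C2 bears a methyl group. In the diene, C3-C1 rises to a double bond, C2-C8 rises to a double bond, and C1-C2 drops to a single bond, in an open chain of four carbons with the amide nitrogen on C1 and the methyl group on C2. In the carbon dioxide, whose carbon is C6, O4-C6 rises to a double bond. Every structure stays as optimised in the gas phase; a solvent model changes the energy alone; every barrier is taken from the reactant at its lowest located minimum; every barrier here is an electronic energy at B3LYP-D3(BJ)/def2-SVP. For this step a barrier of 36.2 kcal/mol in the gas phase stands beside one of 33.1 kcal/mol in a conductor-like polarizable continuum model of acetonitrile; that makes a shift of -3.1 kcal/mol. Among the steps counted for the class, 493 in all, the barrier shifts by a median of -2.4 kcal/mol, in eight of ten steps by -4.2 kcal/mol to -0.8 kcal/mol; this step, itself counted, lies within that span. As for a further step of this class, the barrier in the gas phase less 2.4 kcal/mol serves as the estimate of the one in the conductor-like model of acetonitrile, the margin being 1.8 kcal/mol (so far does the span reach from its median); the margin is on the shift alone, not on how true the continuum model is; the margin of this class is larger than half of its median shift (1.8 kcal/mol against 2.4 kcal/mol): in eight of ten counted steps the barrier shifts the same way, by -4.2 kcal/mol at one end and -0.8 kcal/mol at the other. For the step at hand, 36.2 kcal/mol less 2.4 kcal/mol gives 33.8 kcal/mol, and the calculation in the conductor-like model of acetonitrile has 33.1 kcal/mol, a distance of 0.7 kcal/mol, inside the margin; without the 2.4 kcal/mol of the rule the gap is 3.1 kcal/mol.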